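Student: If somebody sees only the drawn structures of this elimination, how close can they come to its transition state and its barrier?

Let us begin with what the forecaster had to go on. It saw the reactant `CO[C@H](C)C[S@](C)=O`, the two products `C=C(C)OC` and `CSO`, and the list of bonds that change. It also knew the method and the medium. It saw no energy, no length and no bond order from the calculation.

Here is the labelled reaction: `CO[C@H:5](C)[CH2:7][S@:1](C)=[O:3]>>CO[C:5](C)=[CH2:7].C[S:1][OH:3]`. From the drawing alone one can read what must happen. S1 carries O3 and is bonded to C7. C7 is bonded to C5, and C5 bears H5 along with a methoxy group and a methyl group. H5-O3 forms. H5-C5 breaks, and C7-S1 breaks. C5-C7 rises to a double bond, and S1-O3 drops to a single bond. The sulfur fragment leaves with H5 on its oxygen.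

Now the reasoning. The forecaster pictured a cyclic shift of the hydrogen with no charged intermediate. It reasoned that the methoxy oxygen on C5 would donate into the new double bond and would steady any positive character on C5 as H5 departs, though that polarity is probably mistaken, since H5 leaves as a proton and so tends to make C5 more negative. The forecaster thought that eliminations of this sort should need only gentle heating, and that the donor group should trim the barrier somewhat further. On geometry, it expected C7-S1 to break over a long distance and to be clearly stretched at the saddle point. The forecaster judged that H5 would be somewhat past the midpoint of its transfer to O3. With bond making and bond breaking both near midway, it concluded that the transition state would be central.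

Then the optimised structures. We start with the hydrogen. The reactant minimum has H5-C5 at 1.10 Å at the reactant end of the path. At the saddle point the calculation finds H5-C5 at 1.34 Å at the transition state and H5-O3 at 1.28 Å. On the new bond to oxygen, the forecast of 1.25 Å for H5-O3 came out 0.03 Å too short, which counts as a hit. The product minimum has H5-O3 at 0.98 Å at the product end of the path.

The carbon-sulfur bond comes next. The optimisation starts with C7-S1 at 1.87 Å at the reactant end of the path and arrives at C7-S1 at 2.43 Å at the transition state. The forecast of 2.30 Å for C7-S1 came out 0.13 Å too short, which counts as a hit. The atoms of the reacting chain show an angle H5-C5-C7-S1 of 13° at the transition state. The saddle point has a single imaginary frequency of 1135i cm-1. In that vibration, of the stretching of the three forming and breaking bonds in the imaginary mode, H5-O3 makes up 50%, and of the stretching of the three forming and breaking bonds in the imaginary mode, H5-C5 makes up 49%. For the third bond, of the stretching of the three forming and breaking bonds in the imaginary mode, C7-S1 makes up 0%.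

How far has each bond come? A word on the measure is needed: the bond orders are of Wiberg's kind, in the IAO basis and the charges are IAO charges, at B3LYP-D3(BJ)/def2-SVP. On that measure H5-O3 has covered 50% of the way to its product bond order at the transition state, and H5-C5 has covered 51% of the way to its product bond order. For the bond to sulfur, C7-S1 has covered 53% of the way to its product bond order. The carbon-carbon bond shows a bond order of 1.34 for C5-C7. As to where the saddle point lies between the two ends, the blind forecast that the transition state would be central holds: this is a central transition state.

The charges at sulfur and oxygen can be set side by side. Sulfur goes from S1 with a charge of 1.02 e at the reactant end of the path to S1 with a charge of 0.62 e at the transition state. Oxygen goes from O3 with a charge of -0.88 e at the reactant end of the path to O3 with a charge of -0.69 e at the transition state.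

That leaves the energies, and these need a convention: unless something else is named, an energy here is an electronic energy at ωB97M-V/def2-TZVP on geometries from B3LYP-D3(BJ)/def2-SVP in the gas phase, and a barrier is counted from the minimum at the reactant end of the path. Across the whole step the calculation has a 9.0 kcal/mol reaction energy in electronic energy between the minima at the two ends of the path at ωB97M-V/def2-TZVP//B3LYP-D3(BJ)/def2-SVP in the gas phase. The climb to the saddle point comes out as a barrier of 39.7 kcal/mol in electronic energy above the minimum at the reactant end of the path at ωB97M-V/def2-TZVP//B3LYP-D3(BJ)/def2-SVP in the gas phase. Against that figure, the blind forecast of 30.0 kcal/mol for the barrier in electronic energy above the minimum at the reactant end of the path at ωB97M-V/def2-TZVP//B3LYP-D3(BJ)/def2-SVP in the gas phase came out 9.7 kcal/mol too low.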